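`CC[S+:3]([CH2:4][CH3:9])[CH-:6]c1ccc([N+](=O)[O-])cc1>>[CH2:9]=[CH2:4].CC[S:3][CH2:6]c1ccc([N+](=O)[O-])cc1`

`CC[S+:3]([CH2:4][CH3:9])[CH-:6]C#N>>[CH2:9]=[CH2:4].CC[S:3][CH2:6]C#N`

The two reactions shown share their class: either one, taken from left to right as drawn, is an alpha',beta elimination of a free sulfonium ylide over five centres, the ylide carbon taking the beta hydrogen, giving an alkene and a sulfide.

Swap one group and you have the other reaction: the 4-nitrophenyl member carries a 4-nitrophenyl group on C6, and the cyano member carries a cyano group there. Everything else in the drawings is the same, so the bond changes can be read once for both.

On the left-hand side of each reaction stands one molecule, a sulfonium ylide. S3 has a positive formal charge and is bonded to C6, to C4 of an ethyl group and to a second ethyl group. C6 has a negative formal charge. C9 is the methyl carbon of the ethyl group that contains C4, and H9 is one of its hydrogens.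

On the right-hand side stand two neutral molecules: ethene, made from C4 and C9, and a sulfide in which S3 is bonded to C6 and the remaining ethyl group. The new bond is H9-C6. Two bonds are gone: H9-C9 and C4-S3. C9-C4 rises to a double bond.

The changed group sits directly on C6, an atom whose bonds change, on both sides of the arrow. In the 4-nitrophenyl member, a ring carbon is bonded to C6, and the nitro group stands on the ring carbon opposite. In the cyano member, the carbon of the cyano group is bonded to C6.

Reaction energies are ranked with their signs, the more negative being the lower, and not ranked at 1.0 kcal/mol or less apart; only the medium changes; the reaction energies stay electronic and at B3LYP-D3(BJ)/def2-SVP; a reaction energy is, for both members, the difference between the separate, relaxed molecules of the two sides, left-hand side subtracted from right-hand side; structures are not part of the comparison: reactants and products are the gas-phase ones in both media.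

Taken in the gas phase, the reaction energy is -14.0 kcal/mol in the 4-nitrophenyl member's case and -8.7 kcal/mol in the cyano member's: the 4-nitrophenyl member is lower in reaction energy by 5.3 kcal/mol.

In a conductor-like polarizable continuum model of toluene, -11.3 kcal/mol is computed as the reaction energy of the 4-nitrophenyl member, -7.3 kcal/mol as that of the cyano member; the 4-nitrophenyl member's reaction energy is the lower of the two, by 4.0 kcal/mol.

Run the cyano member's reaction forwards and the 4-nitrophenyl member's backwards, on paper: the energy of that exchange is the cyano member's reaction energy less the 4-nitrophenyl member's.

As the medium changes, the 4-nitrophenyl member's reaction energy shifts by +2.7 kcal/mol, the cyano member's by +1.4 kcal/mol; that takes the difference from +5.3 kcal/mol to +4.0 kcal/mol: a change of 1.3 kcal/mol.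

From 38 reactions of this class 45 pairs were formed and counted: one reaction energy shifts by 0.5 kcal/mol and a pair's difference by 0.2 kcal/mol (median sizes); in eight pairs out of ten the difference changes by 0.5 kcal/mol at most; ranking is possible in the gas phase for 33 pairs: in the conductor-like model of toluene the ranking comes out the same in 32, opposite in none, too close to call in 1; this pair was itself counted for the class.

Looking ahead to the next pair of this class, take the difference in the conductor-like model of toluene to be its value in the gas phase: within 0.5 kcal/mol of that value eight times out of ten; of the 33 ranked pairs the ranking survives in 32; for a single reaction energy the median shift is 0.5 kcal/mol: at least twice a difference's 0.2 kcal/mol; the accuracy of the continuum model is not what these counts test.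

Carried over unchanged, this pair's difference would be off by 1.3 kcal/mol, outside the 0.5 kcal/mol allowed; the 4-nitrophenyl member stays the lower member, in the gas phase and in the conductor-like model of toluene.

How often such an estimate holds was counted on some computed cases of the class; for further cases it may hold less often.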